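Let us put on the board what the forecaster could see: the reactant `[H]/N=[CH:5]\[C:8](C)(C)[C:3](=O)[OH:7]`, the two products `C[C:8](C)=[C:3]=O` and `[H]/N=[CH:5]\[OH:7]`, and the list of bonds that change. What it could not see is any energy, any length, any bond order. We read the drawing ourselves before we listen to it. C8 is the quaternary carbon: it bears two methyl groups, the imine carbon C5 and the carboxyl carbon C3. O7 is the hydroxyl oxygen on C3. In the products O7 is bonded to C5, so C5-O7 forms. C8-C5 breaks, and C3-O7 breaks. C8-C3 rises to a double bond in the product that keeps the two methyl groups. The four reacting atoms O7, C3, C8 and C5 make up a ring of four atoms at the transition state, and the hydrogen on O7 stays on O7 in both drawings.

Now the forecast. The forecaster reasoned that a cyclic array of four heavy atoms with no hydrogen relay cannot align all its forming and breaking bonds well at once. It expected the barrier to be raised for that reason. The forecaster thought the two methyl groups on C8 would help the emerging ketene somewhat, and it thought the imine nitrogen could take up some of the charge that builds as O7 attacks C5. The forecaster judged this help not to be decisive. The forecaster argued that two separate unsaturated fragments should be less stable than the acid with its carbon-carbon bond intact, so it expected a transition state that looks like the products. Both breaking bonds should then be stretched, in the forecaster's view. The forecaster reasoned that C8-C5 should be the more stretched of the two, since it thought that bond must be almost gone for the ketene to take shape.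

The RGD1 data set reports no path followed from this saddle point at a DFT level; it assigned the saddle point to this reaction with a trained classifier. The saddle point and the energies are the set's: electronic energies at B3LYP-D3/TZVP in the gas phase, each side as the set optimised it, each molecule on its own. Ours, at B3LYP-D3(BJ)/def2-SVP on the set's geometries, are the bond orders (Wiberg, IAO basis) and the IAO charges.

We begin with geometry, at the bond between the quaternary carbon and the imine carbon. The optimised saddle point has a C8-C5 distance of 2.40 Å at the transition state. On that length, the forecast of 2.15 Å for C8-C5 came out 0.25 Å too short. Next to it we write the bond from the carboxyl carbon to the hydroxyl oxygen, for which the same structure shows a C3-O7 distance of 1.66 Å. The forecast of 1.98 Å for C3-O7 came out 0.32 Å too long. The new contact closes the ring with a C5-O7 distance of 1.78 Å.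

How far has each bond come in bond order? We fill in the column: C8-C5 stands at 79% of its change in bond order, and C3-O7 stands at 48% of its change in bond order. For the forming bond, C5-O7 stands at 44% of its change in bond order. The two breaking bonds side by side: the bond order of C3-O7 at the transition state, 0.57, is larger than that of C8-C5, 0.20. The bond that becomes the ketene's double bond shows a C8-C3 bond order of 1.37 at the transition state. For the ring as a whole, on average the three forming and breaking bonds stand at 57% of their change in bond order, and we note a synchronicity of 0.80 at the transition state. Where the saddle point stands between the two sides is the next question, and here the blind forecast that the transition state would be late does not hold: this is a central transition state.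

Last, the energies, on the right of the board. For the two products against the acid the calculation gives a reaction energy that comes to 33.2 kcal/mol. For the back reaction we write a reverse barrier above the separate products that comes to 42.3 kcal/mol. In the forward direction the saddle point stands at a barrier above the reactant that comes to 75.5 kcal/mol. As for the height of that climb, the blind forecast of 52.0 kcal/mol for the barrier came out 23.5 kcal/mol too low.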